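Notes to self on `COC(=O)[N-:8]/[N+:6](C)=[N:7]/C.C1C[CH:3]=[CH:9]O1>>COC(=O)[N:8]1[N:6](C)[N:7](C)[C@@H:3]2CCO[C@H:9]12`, groups on the reacting atoms first. The step drawn here, read from left to right, is a 1,3-dipolar cycloaddition of an azimine to an alkene. The azimine is a chain of three nitrogens, N8, N6 and N7. N8 carries a methoxycarbonyl group and the formal negative charge. N6, the middle nitrogen, carries a methyl group and the formal positive charge. N7 carries a methyl group and is drawn double-bonded to N6. The alkene is a dihydrofuran, a ring of five atoms with one oxygen. C9 is the alkene carbon bonded to that oxygen, C3 the alkene carbon bonded to a ring methylene, and each has one hydrogen. Two bonds form: N7-C3 joins the methylated end nitrogen to the carbon beside the methylene, and N8-C9 joins the acylated end nitrogen to the carbon bearing the ring oxygen. N7-N6 drops to a single bond, and C3-C9 drops to a single bond. The product has no formal charges. Its three nitrogens, with C3 and C9, make a new ring of five atoms, fused to the oxygen ring, and C9 ends up bonded to both N8 and oxygen. The geometries are those optimised in the gas phase, and a solvent model enters by single-point energies on them; the barriers told here are electronic energies, all at B3LYP-D3(BJ)/def2-SVP; as its zero a barrier has the separated molecules. The barrier of this step is 6.0 kcal/mol in a conductor-like polarizable continuum model of acetonitrile, 5.9 kcal/mol in the SMD (solvation model based on density) continuum model of acetonitrile, a shift of -0.1 kcal/mol with the change of model. In the class as counted, 224 steps, the shifts centre on a median of -0.7 kcal/mol, with eight of ten inside -1.2 kcal/mol to -0.3 kcal/mol; this step, itself counted, lies above that span. Turning to a further step of this class, to get the barrier in the SMD model of acetonitrile, take 0.7 kcal/mol off the one in the conductor-like model of acetonitrile, the margin being 0.5 kcal/mol, the span's greatest distance from the median; the margin is as wide as the shift scatters in the class and says nothing of a model's accuracy; the margin of this class is larger than half of its median shift (0.5 kcal/mol against 0.7 kcal/mol): in eight of ten counted steps the barrier shifts the same way, by -1.2 kcal/mol at one end and -0.3 kcal/mol at the other. This step's barrier by the rule is 6.0 kcal/mol less 0.7 kcal/mol, which is 5.3 kcal/mol, beside 5.9 kcal/mol computed in the SMD model of acetonitrile, so that 0.6 kcal/mol lies between the two, outside the margin; with nothing taken off the gap would be 0.1 kcal/mol: on this step the rule does worse than leaving the barrier as it is. On the same geometries the more reliable ωB97M-V/def2-TZVP puts this step's gas-phase barrier 7.4 kcal/mol higher than B3LYP-D3(BJ)/def2-SVP does.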